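The reaction as drawn, `C[C:5](C#N)=[N+:9]=[N-:2].C/[N:1]=[CH:6]/CC(F)(F)F>>C[C@@:5]1(C#N)[N:9]=[N:2][N:1](C)[C@H:6]1CC(F)(F)F`, places a methyl group and a cyano group on C5, and a hydrogen and a methylene group bearing a trifluoromethyl group on C6. The step drawn here, read from left to right, is a 1,3-dipolar cycloaddition of a diazo compound to an imine.

In the diazo compound, C5 is joined by a double bond to N9, the central nitrogen of the chain, which carries the formal positive charge. The terminal nitrogen, N2, carries the formal negative charge and bears no substituent. C5 bears no hydrogen. In the imine, N1 holds a methyl group and is double-bonded to C6. The cyano group stands directly on a reacting atom, whereas the methylene carbon separates the trifluoromethyl group from C6.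

Two bonds form in this step, each between one end of the three-atom chain and one end of the imine double bond. C5-C6 joins carbon to carbon, and N2-N1 joins nitrogen to nitrogen. The substituted carbon of the diazo compound thus pairs with the imine carbon, and the terminal nitrogen pairs with the imine nitrogen. C5-N9 drops to a single bond, and C6-N1 drops to a single bond.

The product has a new five-membered ring of C5, N9, N2, N1 and C6, with its three nitrogens in an unbroken row. The ring's double bond lies between N9 and N2, and the formal charges of the diazo compound are gone. C5 now bears the methyl group, the cyano group, N9 and C6, and N1 bears its methyl group, C6 and N2. C5 and C6 are both drawn as stereocentres.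

Barriers from the separated molecules, in electronic energy, in the gas phase, on geometries optimised at B3LYP-D3(BJ)/def2-SVP. Between B3LYP/def2-SVP and B3LYP-D3(BJ)/def2-SVP this step's barrier moves by -9.3 kcal/mol: from 28.8 kcal/mol to 19.5 kcal/mol. In its class, 61 steps computed alike, the same change comes to -8.5 kcal/mol in the median and to between -10.2 kcal/mol and -6.6 kcal/mol in eight of ten: this step lies inside that span. In eight of ten or more of these steps the class's median, added to the barrier at B3LYP/def2-SVP, gave the barrier at B3LYP-D3(BJ)/def2-SVP to within 1.9 kcal/mol: on a next step of the class computed alike allow for that much. For this step the sum is 20.3 kcal/mol and the barrier at B3LYP-D3(BJ)/def2-SVP 19.5 kcal/mol: 0.8 kcal/mol apart, within the allowance; without the median added the miss is 9.3 kcal/mol; this step is one of the 61 steps counted.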